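`C[N:3]=[N+:9]=[N-:8].COc1ccc([N:6]=[C:4]=O)cc1`

I start with the ring of five atoms in which the bonds change: N3, N9, N8, N6 and C4, in `C[N:3]=[N+:9]=[N-:8].COc1ccc([N:6]=[C:4]=O)cc1>>COc1ccc(-[n:6]2[n:8][n:9][n:3](C)[c:4]2=O)cc1`. N3 and N8 are the two ends of the azide chain, with N9 between them. N3 bears the methyl group. C4 and N6 are the carbon and the nitrogen of the isocyanate, and N6 bears the benzene ring with its methoxy group. Two bonds form: N3-C4 and N8-N6. C4-N6 and N3-N9 each drop to a single bond. C4 keeps its oxygen.

The step drawn here, read from left to right, is a 1,3-dipolar cycloaddition of an organic azide to an isocyanate.

That settles the atoms. Now I ask how high the step is. Which kind of energy do I quote? From which starting point do I count? I take the bare electronic energy to begin with. Here the level is ωB97M-V/def2-TZVP//B3LYP-D3(BJ)/def2-SVP in the gas phase, energies are told in electronic energy and a barrier is measured from the separated molecules, save where something else is named. The calculation finds a barrier of 21.7 kcal/mol above the separated molecules, in electronic energy at ωB97M-V/def2-TZVP//B3LYP-D3(BJ)/def2-SVP in the gas phase.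

Now I walk through the kinds of energy, one at a time. The barrier, counted from the separated molecules, moves by 0.9 kcal/mol when electronic energy with zero-point energy takes the place of electronic energy at B3LYP-D3(BJ)/def2-SVP in the gas phase: the two values count as about the same. The barrier, counted from the separated molecules, moves by 0.3 kcal/mol when enthalpy takes the place of electronic energy at B3LYP-D3(BJ)/def2-SVP in the gas phase: the two values count as about the same.

The free energy of activation is the difference in free energy between the saddle point and its starting state. The barrier, counted from the separated molecules, rises by 13.3 kcal/mol when free energy (harmonic, 1 atm) takes the place of electronic energy at B3LYP-D3(BJ)/def2-SVP in the gas phase. That places the step at a barrier of 35.0 kcal/mol above the separated molecules, in free energy (harmonic, 1 atm) at ωB97M-V/def2-TZVP//B3LYP-D3(BJ)/def2-SVP in the gas phase. I change the treatment of the low modes and arrive at a barrier of 35.7 kcal/mol above the separated molecules, in free energy (low modes after Grimme, 1 atm) at ωB97M-V/def2-TZVP//B3LYP-D3(BJ)/def2-SVP in the gas phase. I change the standard state as well and land on a barrier of 33.8 kcal/mol above the separated molecules, in free energy (low modes after Grimme, 1 M) at ωB97M-V/def2-TZVP//B3LYP-D3(BJ)/def2-SVP in the gas phase.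

Now the other question. Where does the count begin? Two partners offer two starting points: the separated molecules, or the complex that they form. I move to the complex. The step there has a barrier of 25.2 kcal/mol above the complex of the two partners, in electronic energy at ωB97M-V/def2-TZVP//B3LYP-D3(BJ)/def2-SVP in the gas phase. I want the free energy from this start too, and it comes to a barrier of 27.6 kcal/mol above the complex of the two partners, in free energy (low modes after Grimme, 1 M) at ωB97M-V/def2-TZVP//B3LYP-D3(BJ)/def2-SVP in the gas phase.

How far apart do the two starting points lie? Counted from the complex of the two partners the barrier in electronic energy at B3LYP-D3(BJ)/def2-SVP in the gas phase is 5.5 kcal/mol higher than counted from the separated molecules. The depth of the complex is no sharp number here: in a double-zeta basis close partners borrow each other's basis functions, and that lowers both the complex and the transition state by a few kcal/mol against the separated molecules.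

Where does the step lead? The path shows a reaction energy of -25.2 kcal/mol between the minima at the two ends of the path, in electronic energy at B3LYP-D3(BJ)/def2-SVP in the gas phase. The step has a reaction energy of -29.0 kcal/mol between the minima at the two ends of the path, in electronic energy at ωB97M-V/def2-TZVP//B3LYP-D3(BJ)/def2-SVP in the gas phase.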